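Note to self: how far can the median of a class stand in for one of its members? I want to walk one case through slowly, from the drawing to the energies.

The case is `Cc1oc[cH:5][n:6]1>>Cc1[o+]c[c-:5][nH:6]1`. The reactant `Cc1[n:6][cH:5]co1` is a ring of five atoms holding an oxygen and a nitrogen, with a methyl group on the carbon that sits between the two. C5 is a ring carbon, it carries H5, and it is directly bonded to the ring nitrogen N6. In the product `Cc1[nH:6][c-:5]c[o+]1` that hydrogen sits on N6, C5 is drawn with a negative formal charge and the ring oxygen with a positive one. The bookkeeping is short. C5-H5 breaks. N6-H5 forms. C5 and N6 are neighbours, so H5 hops between adjacent atoms, and at the transition state the reacting atoms H5, C5 and N6 form a ring of three atoms.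

What puts this hop into a class, and over which reactions are the numbers of that class counted?

What makes these reactions one class: N6-H5 forms, and C5-H5 breaks; one reactant molecule; the data set of Grambow, Pattanaik and Green, computed anew at B3LYP-D3(BJ)/def2-SVP. Nothing else is shared by rule. The numbers of the class are counted over 52 of the reactions of this class from the data set of Grambow, Pattanaik and Green that we have computed anew, drawn by lot, each with a path of our own that joins its two ends.

Lengths come ahead of energies in these notes. Where does the moving hydrogen sit at the saddle points of the class? On the side of the new bond the count gives a median N6-H5 length of 1.18 Å at the transition states of the class and a 90th-percentile N6-H5 length of 1.27 Å. On the side of the old bond the spread runs between a 10th-percentile C5-H5 length of 1.35 Å and a 90th-percentile C5-H5 length of 1.60 Å.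

What does that say for my own reaction when it is left out of the count? For the new bond, the class card's estimate of 1.19 Å for N6-H5 at the transition state, made without this reaction, came out 0.03 Å too long. For the old bond, the class card's estimate of 1.39 Å for C5-H5 at the transition state, made without this reaction, came out exactly right. The optimised saddle point itself has N6-H5 at 1.16 Å and C5-H5 at 1.39 Å at the transition state. On its place along the path, this is a central transition state.

Now the energies. A convention to fix once: what follows is electronic energy at ωB97M-V/def2-TZVP on geometries from B3LYP-D3(BJ)/def2-SVP in the gas phase wherever nothing else is named, with each barrier counted from the minimum at the reactant end of the path.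

The anchor is a median barrier of the class of 75.6 kcal/mol in electronic energy above the minimum at the reactant end of the path. That number is a median over the counted reactions; it is not this reaction's barrier. How good is such a stand-in inside its own class? Tested on itself, the card shows a mean absolute error of 7.1 kcal/mol for the card's own estimate of the barrier in electronic energy (the median of the other members), each member left out in turn. As a count of close calls, for 25% of the members the left-out estimate lies within two kcal/mol of the calculated barrier.

And how did it do for the hydrogen hop drawn above? Here the class card's estimate of 75.5 kcal/mol for the barrier in electronic energy above the minimum at the reactant end of the path at ωB97M-V/def2-TZVP//B3LYP-D3(BJ)/def2-SVP in the gas phase, made without this reaction, came out 14.5 kcal/mol too low.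

The estimate is a count over other reactions, and the reaction has its own calculated numbers, which I keep separately. Between the two ends of the path the calculation finds a reaction energy of 47.2 kcal/mol in electronic energy between the minima at the two ends of the path at ωB97M-V/def2-TZVP//B3LYP-D3(BJ)/def2-SVP in the gas phase. How high is the climb that takes H5 across? For this reaction the computed result is a 90.0 kcal/mol barrier in electronic energy above the minimum at the reactant end of the path at ωB97M-V/def2-TZVP//B3LYP-D3(BJ)/def2-SVP in the gas phase.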